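Notes to self, on one step. The forecaster saw the structures, the bonds that change, the level and the medium. It saw no number from the calculation: no energy, no length, no bond order. So I start where it started, with the drawing.

The step as drawn: `F[C:7]1=[C:1](c2ccc(Br)cc2)[O:10][C:2](=[O:4])[C:9]1=[O:3]>>[O+:4]#[C-:2].F[C:7]([C:1](c1ccc(Br)cc1)=[O:10])=[C:9]=[O:3]`. The step drawn here, read from left to right, is a loss of carbon monoxide from a furan-2,3-dione to an alpha-oxoketene.

Reading the labels: the ring has five atoms, C7, C1, O10, C2 and C9. C7 carries the fluorine, C1 carries the bromophenyl group, C2 carries O4 and C9 carries O3. Two bonds break, O10-C2 and C2-C9, and both belong to C2. That carbon leaves with O4 as carbon monoxide, and C2-O4 rises to the triple bond of that molecule. What stays behind is an open chain. O10-C1 rises to a double bond, C7-C1 drops to a single bond and C9-C7 rises to a double bond. C1 ends as a ketone carbon bearing the bromophenyl group, and C9 ends as the ketene carbon.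

Now the forecast. The forecaster reasoned that C2-C9 was weak and long from the start because it joined two carbonyl carbons. It expected that bond to be the more stretched of the two at the transition state. The forecaster thought O10-C2 had partial double-bond character from the ring oxygen lone pair. It expected O10-C2 to stay clearly shorter there. The forecaster argued that carbon monoxide was a good fragment to lose. It expected the aryl group on C1 to stabilize the developing ketone. The forecaster assumed the fluorine on C7 would be tolerated and would not lower the barrier much. The forecaster judged the net process uphill, so it expected a late transition state with both ring bonds stretched. The forecaster judged the barrier from these points and wrote down one figure.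

On to the calculation, geometry first. At the reactant end the optimised structure has an O10-C2 distance of 1.39 Å at the reactant end of the path and a C2-C9 distance of 1.55 Å. Next comes the transition state, one bond at a time. For the bond to the ring oxygen, the calculation has an O10-C2 distance of 2.25 Å at the transition state. The forecast of 1.82 Å for O10-C2 is 0.43 Å shorter than the calculated value. The ring bond on the other side of C2 comes in with a C2-C9 distance of 2.26 Å. The forecast of 2.10 Å for C2-C9 is 0.16 Å shorter than the calculated value. The guess that C2-C9 would be the more stretched bond did not hold: O10-C2 has lengthened more, and the two are almost equally long.

Then the electrons. By bond order is meant the Wiberg bond order in the IAO basis, by charge the IAO charge, at B3LYP-D3(BJ)/def2-SVP. At the centre of the change stand O10-C2 with a bond order of 0.15 at the transition state and C2-C9 with a bond order of 0.23. Along the remaining chain the calculation puts O10-C1 with a bond order of 1.63, C9-C7 with a bond order of 1.45 and C7-C1 with a bond order of 1.13. Outside the ring stand C2-O4 with a bond order of 2.45 and C9-O3 with a bond order of 2.03.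

How far have the breaking bonds come? O10-C2 has covered 86% of the way to its product bond order, and C2-C9 has covered 74% of the way to its product bond order. The two breaking bonds have made 80% of their change in bond order on average. The blind forecast that the transition state would be late holds: the saddle point is late. Along the path C2-C9 lags behind O10-C2. The path runs in two stages through a single transition state, with no minimum between them.

Charges go atom by atom, each reactant value beside its transition-state value. The ring oxygen has -0.32 e on O10 at the reactant end of the path and -0.43 e on O10 at the transition state. The carbon that leaves has 0.47 e on C2 at the reactant end of the path and 0.23 e on C2 at the transition state. Its ring neighbour has 0.27 e on C9 at the reactant end of the path and 0.42 e on C9 at the transition state.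

Energy comes at the end of these notes. Energies are given in electronic energy with zero-point energy at ωB97M-V/def2-TZVP//B3LYP-D3(BJ)/def2-SVP in the gas phase and a barrier is counted from the minimum at the reactant end of the path, unless something else is named. The whole step carries a reaction energy of 17.4 kcal/mol in electronic energy with zero-point energy between the minima at the two ends of the path at ωB97M-V/def2-TZVP//B3LYP-D3(BJ)/def2-SVP in the gas phase.

The continuum media get one line each. The barrier, counted from the reactant at its lowest located minimum, rises by 1.8 kcal/mol on the way from the gas phase into a conductor-like polarizable continuum model of toluene, at B3LYP-D3(BJ)/def2-SVP, in electronic energy. The barrier, counted from the reactant at its lowest located minimum, rises by 3.1 kcal/mol on the way from the gas phase into the SMD (solvation model based on density) continuum model of toluene, at B3LYP-D3(BJ)/def2-SVP, in electronic energy. The barrier, counted from the reactant at its lowest located minimum, rises by 3.3 kcal/mol on the way from the gas phase into a conductor-like polarizable continuum model of acetonitrile, at B3LYP-D3(BJ)/def2-SVP, in electronic energy. The barrier, counted from the reactant at its lowest located minimum, rises by 4.9 kcal/mol on the way from the gas phase into the SMD (solvation model based on density) continuum model of acetonitrile, at B3LYP-D3(BJ)/def2-SVP, in electronic energy.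

Back in the gas phase, the height itself. Keeping the structures of the saddle point and of the minima on both sides as B3LYP-D3(BJ)/def2-SVP gave them, the barrier in electronic energy with zero-point energy above the minimum at the reactant end of the path in the gas phase is 32.7 kcal/mol at B3LYP-D3(BJ)/def2-SVP, 31.0 kcal/mol at B3LYP-D3(BJ)/6-31G(d), 28.9 kcal/mol at B3LYP-D3(BJ)/def2-TZVP, 32.9 kcal/mol at M06-2X/6-31G(d) and 30.0 kcal/mol at ωB97M-V/def2-TZVP. The blind forecast of 31.0 kcal/mol for the barrier in electronic energy with zero-point energy above the minimum at the reactant end of the path at ωB97M-V/def2-TZVP//B3LYP-D3(BJ)/def2-SVP in the gas phase lies 1.0 kcal/mol over the calculated value and counts as a hit.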